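Question: what barrier and what reaction energy does each level of theory give for the step `O=[C:4]1[CH:2]=[C:9](F)[C@H:1]1Cl>>O=[C:4]=[CH:2]/[C:9](F)=[CH:1]\Cl`?

The reactant has a four-membered ring made of C4, C2, C9 and C1. C4 is the carbonyl carbon and bears the oxygen. C2 bears one hydrogen and is joined by the ring double bond to C9, which bears the fluorine. C1 bears the chlorine and one hydrogen, and it is bonded to both C9 and C4, closing the ring. On the product side the ring is gone. C4-C1 breaks. C4-C2 rises to a double bond, and C4 now has two double bonds, one to the oxygen and one to C2. C9-C1 rises to a double bond, and C2-C9 drops to a single bond. The fluorine and the chlorine stay on their carbons.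

The step drawn here, read from left to right, is an electrocyclic ring opening of a cyclobutenone to a vinylketene.

The saddle point and the minima on both sides were optimised at B3LYP-D3(BJ)/def2-SVP in gas phase, and every other level here is a single point on those geometries. How high is the barrier to this ring opening, and what is the energy balance between the two sides? What do the other levels give for the same two quantities?

Energies are given in electronic energy at B3LYP-D3(BJ)/def2-SVP in the gas phase, unless something else is named, and a barrier is counted from the reactant at its lowest located minimum. For the ring opening, the calculation finds a 27.4 kcal/mol barrier in electronic energy above the reactant at its lowest located minimum at B3LYP-D3(BJ)/def2-SVP in the gas phase. Reactant and product are separated by a reaction energy of -6.0 kcal/mol in electronic energy between the separate, relaxed molecules of the two sides at B3LYP-D3(BJ)/def2-SVP in the gas phase.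

The next single point keeps the basis set. What does it give? The ring opening now comes out with a 28.0 kcal/mol barrier in electronic energy above the reactant at its lowest located minimum at B3LYP/def2-SVP//B3LYP-D3(BJ)/def2-SVP in the gas phase. For the two sides of the step, the computed value is a reaction energy of -6.1 kcal/mol in electronic energy between the separate, relaxed molecules of the two sides at B3LYP/def2-SVP//B3LYP-D3(BJ)/def2-SVP in the gas phase. In electronic energy in the gas phase, the change from B3LYP-D3(BJ)/def2-SVP to B3LYP/def2-SVP//B3LYP-D3(BJ)/def2-SVP moves the barrier, counted from the reactant at its lowest located minimum, by 0.6 kcal/mol, which counts as about the same.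

Last comes a single point with another functional and another basis set. On the same saddle point it yields a 29.2 kcal/mol barrier in electronic energy above the reactant at its lowest located minimum at PBE0-D3(BJ)/def2-TZVP//B3LYP-D3(BJ)/def2-SVP in the gas phase. Reactant and product here stand at a reaction energy of -1.7 kcal/mol in electronic energy between the separate, relaxed molecules of the two sides at PBE0-D3(BJ)/def2-TZVP//B3LYP-D3(BJ)/def2-SVP in the gas phase. In electronic energy in the gas phase, the change from B3LYP-D3(BJ)/def2-SVP to PBE0-D3(BJ)/def2-TZVP//B3LYP-D3(BJ)/def2-SVP raises the barrier, counted from the reactant at its lowest located minimum, by 1.8 kcal/mol.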